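What can be read off the drawing before any energy is asked for? The ketene `CC[CH:5]=[C:6]=O` carries an ethyl group on C5, and C6 sits between C5 and the carbonyl oxygen. The enol ether `[CH2:7]=[CH:9]OCC` carries its ethoxy group on C9, while C7 is an unsubstituted methylene end. The new bonds are C5-C7 and C6-C9, and they close the four-membered ring of `CCO[C@@H]1C[C@@H](CC)C1=O`, in which the ethoxy-bearing carbon and the ethyl-bearing carbon both stand next to the carbonyl carbon.

What would one expect from that alone? The forecaster reasoned that C6 is the electrophilic site of the ketene and that C7 is the nucleophilic end of the enol ether. The natural pairing, it reasoned, would therefore join C7 to C6. The forecaster judged the pairing asked about to be the opposite one, so that positive charge would develop on C7, away from the oxygen. It therefore expected a barrier above that of the natural pairing. For the reaction energy the forecaster argued that two pi bonds would be traded for two sigma bonds, and that the small ring would take back part of the gain. It expected a strongly exothermic step.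

Which convention has to be fixed before a number means anything? Here the level is ωB97M-V/def2-TZVP//B3LYP-D3(BJ)/def2-SVP in the gas phase and the energies are given in electronic energy, unless something else is named; a barrier is counted from the separated molecules. For the saddle point the calculation finds a 28.8 kcal/mol barrier in electronic energy above the separated molecules at ωB97M-V/def2-TZVP//B3LYP-D3(BJ)/def2-SVP in the gas phase. On the height of the climb, the blind forecast of 28.0 kcal/mol for the barrier in electronic energy above the separated molecules at ωB97M-V/def2-TZVP//B3LYP-D3(BJ)/def2-SVP in the gas phase came out 0.8 kcal/mol too low, which counts as a hit. The two sides of the step are separated by a reaction energy in electronic energy between the separate, relaxed molecules of the two sides at ωB97M-V/def2-TZVP//B3LYP-D3(BJ)/def2-SVP in the gas phase that comes to -22.5 kcal/mol. The blind forecast of -38.0 kcal/mol for the reaction energy in electronic energy between the separate, relaxed molecules of the two sides at ωB97M-V/def2-TZVP//B3LYP-D3(BJ)/def2-SVP in the gas phase came out 15.5 kcal/mol too low.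

What does the same saddle point cost in other kinds of energy? With the vibrations counted at their lowest level, going from electronic energy to electronic energy with zero-point energy at B3LYP-D3(BJ)/def2-SVP in the gas phase raises the barrier, counted from the separated molecules, by 1.3 kcal/mol. One kind further on, going from electronic energy to enthalpy at B3LYP-D3(BJ)/def2-SVP in the gas phase moves the barrier, counted from the separated molecules, by 0.4 kcal/mol, which counts as about the same. The free energy of activation is the free energy of the transition state minus that of the starting molecules, with thermal and entropic terms included at a chosen temperature and standard state. For that quantity, going from electronic energy to free energy (harmonic, 1 atm) at B3LYP-D3(BJ)/def2-SVP in the gas phase raises the barrier, counted from the separated molecules, by 14.1 kcal/mol. How are the low modes treated? With the other treatment the result is a 43.4 kcal/mol barrier in free energy (low modes after Grimme, 1 atm) above the separated molecules at ωB97M-V/def2-TZVP//B3LYP-D3(BJ)/def2-SVP in the gas phase. Which standard state is meant? Changing it while keeping that treatment leads to a 41.6 kcal/mol barrier in free energy (low modes after Grimme, 1 M) above the separated molecules at ωB97M-V/def2-TZVP//B3LYP-D3(BJ)/def2-SVP in the gas phase.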